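`COc1ccccc1[C:9]#[C:8][CH2:5][O:6][CH:1]=[CH2:3]`

Look at the ring of atoms in which the bonds change, class: C3, C1, O6, C5, C8 and C9. At the saddle point these reacting atoms form a ring of six atoms. The starting molecule is `COc1ccccc1[C:9]#[C:8][CH2:5][O:6][CH:1]=[CH2:3]`, a vinyl ether whose oxygen O6 carries the methylene carbon C5, and C5 is joined to the alkyne carbon C8. The other alkyne carbon, C9, bears the methoxyphenyl ring.

What has to happen to reach `COc1ccccc1[C:9]([CH2:3][CH:1]=[O:6])=[C:8]=[CH2:5]`? C3-C9 forms, and O6-C5 breaks. Around them the drawn bonds change too. C1-O6 rises to a double bond, which gives the aldehyde. C5-C8 rises to a double bond. C3-C1 drops to a single bond. The triple bond between the alkyne carbons ends as a double bond, so the product holds an allene running through C9, C8 and C5.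

You now need a convention for the energies, and it is this: what follows is electronic energy at B3LYP-D3(BJ)/def2-SVP in the gas phase wherever nothing else is named, with each barrier counted from the reactant at its lowest located minimum. The saddle point and the minima on both sides were optimised at B3LYP-D3(BJ)/def2-SVP, and every other level named below is a single point on those structures.

How high is the barrier, and how does the number differ once you read it at another level? Take the shifts to begin with, one level after another. In the calculation, set against B3LYP-D3(BJ)/def2-SVP, M06-2X/6-31G(d)//B3LYP-D3(BJ)/def2-SVP raises the barrier, counted from the reactant at its lowest located minimum, by 5.8 kcal/mol, both in electronic energy in the gas phase. With the next basis set, set against B3LYP-D3(BJ)/def2-SVP, M06-2X/def2-TZVP//B3LYP-D3(BJ)/def2-SVP raises the barrier, counted from the reactant at its lowest located minimum, by 6.9 kcal/mol, both in electronic energy in the gas phase. Turn to the remaining pair of levels: set against B3LYP-D3(BJ)/def2-SVP, ωB97X-D/def2-SVP//B3LYP-D3(BJ)/def2-SVP raises the barrier, counted from the reactant at its lowest located minimum, by 6.9 kcal/mol, both in electronic energy in the gas phase. For the last of them, set against B3LYP-D3(BJ)/def2-SVP, ωB97X-D/6-311+G(d,p)//B3LYP-D3(BJ)/def2-SVP raises the barrier, counted from the reactant at its lowest located minimum, by 4.6 kcal/mol, both in electronic energy in the gas phase.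

Which barriers stand behind these shifts? The geometry's own level yields a barrier of 28.2 kcal/mol in electronic energy above the reactant at its lowest located minimum at B3LYP-D3(BJ)/def2-SVP in the gas phase. Next you have a barrier of 34.0 kcal/mol in electronic energy above the reactant at its lowest located minimum at M06-2X/6-31G(d)//B3LYP-D3(BJ)/def2-SVP in the gas phase. Then comes a barrier of 35.1 kcal/mol in electronic energy above the reactant at its lowest located minimum at M06-2X/def2-TZVP//B3LYP-D3(BJ)/def2-SVP in the gas phase. The computed value for the fourth level is a barrier of 35.1 kcal/mol in electronic energy above the reactant at its lowest located minimum at ωB97X-D/def2-SVP//B3LYP-D3(BJ)/def2-SVP in the gas phase. The list of barriers closes with a barrier of 32.8 kcal/mol in electronic energy above the reactant at its lowest located minimum at ωB97X-D/6-311+G(d,p)//B3LYP-D3(BJ)/def2-SVP in the gas phase.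

And where does the product lie? The optimised minima give a reaction energy in electronic energy between the separate, relaxed molecules of the two sides at B3LYP-D3(BJ)/def2-SVP in the gas phase that comes to -21.9 kcal/mol. The single points offer you a reaction energy in electronic energy between the separate, relaxed molecules of the two sides at M06-2X/6-31G(d)//B3LYP-D3(BJ)/def2-SVP in the gas phase that comes to -19.9 kcal/mol. Beside it stands a reaction energy in electronic energy between the separate, relaxed molecules of the two sides at M06-2X/def2-TZVP//B3LYP-D3(BJ)/def2-SVP in the gas phase that comes to -17.2 kcal/mol. You also have a reaction energy in electronic energy between the separate, relaxed molecules of the two sides at ωB97X-D/def2-SVP//B3LYP-D3(BJ)/def2-SVP in the gas phase that comes to -22.6 kcal/mol. The final entry is a reaction energy in electronic energy between the separate, relaxed molecules of the two sides at ωB97X-D/6-311+G(d,p)//B3LYP-D3(BJ)/def2-SVP in the gas phase that comes to -22.9 kcal/mol.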